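Start with what sits where in `N#C[C@@H:7]1[C:6](=O)[CH:2]=[C:3]1c1ccccc1`: a cyano group and one hydrogen on C7, a carbonyl oxygen on C6, one hydrogen on C2, a phenyl group on C3. The whole step as drawn: `N#C[C@@H:7]1[C:6](=O)[CH:2]=[C:3]1c1ccccc1>>N#C/[CH:7]=[C:3](/c1ccccc1)[CH:2]=[C:6]=O`. As drawn, from left to right, this step is an electrocyclic ring opening of a cyclobutenone to a vinylketene.

C7, C6, C2 and C3 make up a four-membered ring. C6 is the ketone carbon of that ring, bonded to C7 and C2 and carrying the oxygen. C2 and C3 share the one double bond of the ring, with the hydrogen at the C2 end and the phenyl group at the C3 end. C7 is the one saturated ring atom. It is drawn as a stereocentre, with the cyano group, its hydrogen, C6 and C3 around it. The ketone carbon and the carbon with the cyano group are direct neighbours, joined by a single bond, and that bond is where the ring comes apart.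

Four bonds change between the labelled atoms. C6-C7 breaks. C6-C2 rises to a double bond. C3-C7 rises to a double bond. C2-C3 drops to a single bond. The carbon-oxygen bond on C6 is drawn double on both sides, and the cyano and phenyl groups stay on the atoms that held them.

What is new in `N#C/[CH:7]=[C:3](\[CH:2]=[C:6]=O)c1ccccc1`: an open chain with a ketene unit at C6, which now bears two double bonds, one to C2 and one to oxygen, and a double bond at C7, drawn with the cyano group trans to the phenyl group on C3.

In this class one molecule passes through the saddle point; level, geometries and harmonic frequencies: B3LYP-D3(BJ)/def2-SVP, gas phase; both barriers count from the minimum at the reactant end of the path. Zero-point energy is what a molecule's vibrations keep at absolute zero; a barrier takes in its change from starting point to saddle point. In electronic energy 21.1 kcal/mol, with zero-point energy 19.6 kcal/mol: this reaction's correction comes to -1.5 kcal/mol. In the 96 reactions counted for this class the median correction is -1.6 kcal/mol, four in five from -1.8 kcal/mol to -1.4 kcal/mol. A margin of 0.2 kcal/mol around the electronic barrier less 1.6 kcal/mol took in at least four in five of these reactions: keep it for a further reaction. Here: 19.5 kcal/mol with the median correction, 19.6 kcal/mol by the calculation: 0.1 kcal/mol apart, inside the margin.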